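`C[C:8](F)=[CH2:4].Clc1ccc([C:1](=[O:2])[O:9][OH:7])cc1>>C[C@:8]1(F)[CH2:4][O:7]1.Clc1ccc([C:1]([OH:2])=[O:9])cc1`

`C[C:8](F)=[CH2:4].C1CCC([C:1](=[O:2])[O:9][OH:7])C1>>C[C@:8]1(F)[CH2:4][O:7]1.C1CCC([C:1]([OH:2])=[O:9])C1`

As drawn, from left to right, either reaction is an epoxidation of an alkene by a peracid (the Prilezhaev reaction).

Both the 4-chlorophenyl member and the cyclopentyl member start from the same alkene and carry the same peracid unit. In the alkene, C4 is the methylene end, C8 bears a methyl group and a fluorine, and a double bond joins the two carbons. In the peracid unit, C1 is the carbonyl carbon, double-bonded to O2 and single-bonded to O9; O9 is bonded to O7, and O7 holds H7.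

The bond changes are the same in both reactions. O7 is the oxygen handed over to the alkene: C4-O7 forms, C8-O7 forms, and O7-O9 breaks. O7-H7 breaks and H7-O2 forms. C4-C8 drops to a single bond, O9-C1 rises to a double bond, and C1-O2 drops to a single bond.

The group on C1 is what differs. In the 4-chlorophenyl member it is a benzene ring with a chlorine opposite the point of attachment; in the cyclopentyl member it is a saturated ring of five carbons. This group is attached directly to C1, an atom that keeps its three neighbours while its bonds to O2 and O9 change in order; none of the bonds that form or break belongs to the group itself.

Each reaction gives the same epoxide, a three-membered ring of two carbons and one oxygen, with the methyl group and the fluorine on one ring carbon. The other product is the carboxylic acid that carries the group of that member, 4-chlorophenyl or cyclopentyl.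

Every barrier below is an electronic energy at B3LYP-D3(BJ)/def2-SVP; two barriers that lie 1.0 kcal/mol or less apart count as too close to call; the energies in both media rest on the geometries optimised in the gas phase; either member's barrier starts from the separated molecules. The 4-chlorophenyl member's barrier stands at 12.0 kcal/mol and the cyclopentyl member's at 13.4 kcal/mol in the gas phase; the 4-chlorophenyl member's is the lower by 1.4 kcal/mol. In a conductor-like polarizable continuum model of acetonitrile, the 4-chlorophenyl member has a barrier of 9.3 kcal/mol and the cyclopentyl member one of 10.9 kcal/mol; the gap is 1.6 kcal/mol, and the lower barrier is the 4-chlorophenyl member's. The 4-chlorophenyl member's barrier moves by -2.7 kcal/mol from the gas phase to the conductor-like model of acetonitrile, the cyclopentyl member's by -2.5 kcal/mol; the gap, the cyclopentyl member's barrier less the 4-chlorophenyl member's, goes from +1.4 kcal/mol to +1.6 kcal/mol: a move of 0.2 kcal/mol. For the 539 pairs counted in this class, which 397 reactions make up, by size, the median move is 1.7 kcal/mol for a barrier and 0.5 kcal/mol for a gap, and eight gaps of ten move by 1.3 kcal/mol or less; among the 380 pairs with a called gap in the gas phase the order is the same in the conductor-like model of acetonitrile for 320, the other way round for 3 and too close to call for 57; this pair is among those counted. As for a further pair of this class, the estimate of the gap in the conductor-like model of acetonitrile is the gap in the gas phase, to within 1.3 kcal/mol in eight cases of ten; a single barrier is another matter: its median move, 1.7 kcal/mol, is at least twice the gap's, 0.5 kcal/mol; none of these numbers says how accurate the continuum model is. The gap of this pair moves by 0.2 kcal/mol, which lies within the 1.3 kcal/mol of eight in ten; the order of the two holds, with the 4-chlorophenyl member the lower in the gas phase as in the conductor-like model of acetonitrile.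

How often such an estimate holds was counted on some computed cases of the class; for further cases it may hold less often.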